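`[CH2:9]=[S+:5][O-:6].CC/[CH:3]=[CH:2]/C=O>>CC[C@H:3]1[CH2:9][S:5][O:6][C@@H:2]1C=O`

`[CH2:9]=[S+:5][O-:6].O=C/[CH:2]=[CH:3]/c1ccco1>>O=C[C@H:2]1[O:6][S:5][CH2:9][C@@H:3]1c1ccco1`

Read from left to right, both reactions drawn here are of one class: each is a 1,3-dipolar cycloaddition of a sulfine (a thiocarbonyl oxide) to an alkene.

In the ethyl member and the 2-furyl member alike, the sulfine is one and the same molecule: a methylene carbon, C9, double-bonded to a sulfur, S5, which carries a positive formal charge and is also bonded to an oxygen, O6, with a negative formal charge. The alkene partner in each member is an aldehyde whose formyl group stands on C2, one end of the double bond C3-C2. In both reactions two bonds form, C9-C3 and O6-C2, and no bond is drawn as breaking. C9-S5 drops to a single bond, and so does C3-C2. The one group that differs stands on C3: an ethyl group in the ethyl member, a 2-furyl group in the 2-furyl member. C3 gains a bond to C9, so the changed group sits directly on a reacting atom, and the formyl group sits on the neighbouring reacting atom, C2. Each product is a saturated ring of five atoms, running C3, C9, S5, O6, C2, with no formal charge left on sulfur or oxygen. The formyl group stays on C2, and the ethyl or 2-furyl group stays on C3.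

The zero of both barriers is the separated molecules; no lower barrier is named where the two lie within 1.0 kcal/mol; every barrier below is an electronic energy at B3LYP-D3(BJ)/def2-SVP; no structure is optimised anew in the solvent model: the geometries are the gas-phase ones.

In the gas phase, the ethyl member has a barrier of 6.6 kcal/mol and the 2-furyl member one of 8.8 kcal/mol; between the two lies a gap of 2.2 kcal/mol, the ethyl member being the lower.

For the ethyl member the barrier in a conductor-like polarizable continuum model of toluene is 8.1 kcal/mol, for the 2-furyl member it is 11.0 kcal/mol: the two lie 2.9 kcal/mol apart, and the ethyl member has the lower barrier.

With the change of medium the ethyl member's barrier moves by +1.5 kcal/mol and the 2-furyl member's by +2.2 kcal/mol; with its sign, as the 2-furyl member's barrier less the ethyl member's, the gap reads +2.2 kcal/mol and then +2.9 kcal/mol: a move of 0.7 kcal/mol.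

Among 435 counted pairs that 354 reactions of the class form, a barrier's move has a median size of 1.2 kcal/mol, a gap's move one of 0.3 kcal/mol, and eight of ten gaps move by no more than 0.6 kcal/mol; of the 296 pairs whose gap is called in the gas phase, the order in the conductor-like model of toluene is the same in 271, the reverse in none and too close to call in 25; this pair is one of those counted.

For a further pair of this class, the gap in the gas phase carries over to the conductor-like model of toluene as it is, within 0.6 kcal/mol in eight cases of ten; the barriers themselves move at least twice as far: 1.2 kcal/mol in the median against 0.3 kcal/mol; these numbers leave aside how near the continuum model comes to the truth.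

This pair's own move of the gap, 0.7 kcal/mol, lies beyond the 0.6 kcal/mol that covers eight cases of ten; the order of the two holds, with the ethyl member the lower in the gas phase as in the conductor-like model of toluene.

How often such an estimate holds was counted on some computed cases of the class; for further cases it may hold less often.

Oxidised sulfur needs a larger basis than def2-SVP. Outside that comparison, on the same geometries, the more reliable ωB97M-V/def2-TZVP gives gas-phase barriers of 18.7 kcal/mol for the ethyl member and 19.8 kcal/mol for the 2-furyl member.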